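`Br[C:2]([CH:9]=[CH2:7])=[CH2:5].FC(F)(F)[CH:8]=[O:6]>>FC(F)(F)[C@@H:8]1[CH2:7][CH:9]=[C:2](Br)[CH2:5][O:6]1`

`Br[C:2]([CH:9]=[CH2:7])=[CH2:5].C1CC1[CH:8]=[O:6]>>Br[C:2]1=[CH:9][CH2:7][C@@H:8](C2CC2)[O:6][CH2:5]1`

The two reactions drawn here belong to one class: read from left to right, each is a hetero-Diels-Alder reaction of a diene with a heterodienophile.

Both reactions use the same diene, a butadiene with a bromine on C2. Its four carbons run C5, C2, C9, C7, with double bonds C2-C5 and C7-C9 joined by the single bond C9-C2. The partner in each reaction is an aldehyde: carbon C8 is double-bonded to oxygen O6 and carries one hydrogen. Two bonds form, C7-C8 and C5-O6. No bond breaks outright. C7-C9 drops to a single bond, C2-C5 drops to a single bond, C8-O6 drops to a single bond, and C9-C2 rises to a double bond.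

The one change is the group on C8: the trifluoromethyl member has a trifluoromethyl group there, and the cyclopropyl member has a cyclopropyl ring attached through one of its carbons. The varied group therefore sits directly on an atom that gains a bond, and its own bonds stay as drawn. Each product is a six-membered ring of O6, C5, C2, C9, C7 and C8, so one oxygen and five carbons. Bromine stays on C2, and C8 is now a stereocentre bearing O6, C7, a hydrogen and the varied group.

Either member's barrier starts from the separated molecules; no lower barrier is named where the two lie within 1.0 kcal/mol; one set of geometries, from B3LYP-D3(BJ)/def2-SVP, serves both levels; the barriers are told in electronic energy, in the gas phase. The members are compared by their exo transition states, and the endo ones are left out.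

At B3LYP/def2-SVP the barrier is 20.1 kcal/mol for the trifluoromethyl member and 32.8 kcal/mol for the cyclopropyl member: the two lie 12.7 kcal/mol apart, and the trifluoromethyl member has the lower barrier.

At B3LYP-D3(BJ)/def2-SVP one finds a barrier of 13.5 kcal/mol for the trifluoromethyl member and of 26.0 kcal/mol for the cyclopropyl member: the trifluoromethyl member has the lower one, by 12.5 kcal/mol.

The change from B3LYP/def2-SVP to B3LYP-D3(BJ)/def2-SVP moves the trifluoromethyl member's barrier by -6.6 kcal/mol and the cyclopropyl member's by -6.8 kcal/mol; the cyclopropyl member's barrier less the trifluoromethyl member's makes a gap of +12.7 kcal/mol before the change and of +12.5 kcal/mol after, a move of 0.2 kcal/mol.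

Taking the counted pairs of the class together, 509 pairs of 516 reactions, the sizes of the moves have these medians: 7.2 kcal/mol for a barrier, 0.3 kcal/mol for a gap; for eight of ten gaps the move is 0.8 kcal/mol or less; counted over the 349 pairs whose gap is called at B3LYP/def2-SVP: the same order at B3LYP-D3(BJ)/def2-SVP in 322, the other order in 2, too close to call in 25; this pair is among those counted.

As for a further pair of this class, the gap at B3LYP-D3(BJ)/def2-SVP is usually found within 0.8 kcal/mol of the gap at B3LYP/def2-SVP; against a gap's 0.3 kcal/mol, a barrier's own median move is 7.2 kcal/mol: twice as much or more; the 0.8 kcal/mol comes from the spread of the gaps' moves and holds nothing of the error of either level.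

This pair's own move of the gap, 0.2 kcal/mol, lies within the 0.8 kcal/mol of eight in ten; the trifluoromethyl member has the lower barrier at B3LYP/def2-SVP and at B3LYP-D3(BJ)/def2-SVP alike: the order holds.

How often such an estimate holds was counted on some computed cases of the class; for further cases it may hold less often.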